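Note to self, so that I can reread this cold. Start with the ring in `C[C:8]1=[C:3](c2ccc(Br)cc2)[CH2:2][C:9](=O)[O:6][CH2:1]1`: six atoms, C8, C3, C2, C9, O6 and C1. A methyl group sits on C8 and the bromophenyl group on C3, and these two carbons share the ring double bond. C2 is a methylene between C3 and the carbonyl carbon C9. C1 is a methylene between C8 and the ring oxygen O6. Both bonds that have to go start at those methylene carbons.

The step as drawn: `C[C:8]1=[C:3](c2ccc(Br)cc2)[CH2:2][C:9](=O)[O:6][CH2:1]1>>C[C:8]([C:3](c1ccc(Br)cc1)=[CH2:2])=[CH2:1].O=[C:9]=[O:6]`.

The step drawn here, read from left to right, is a retro-hetero-Diels-Alder loss of carbon dioxide from a 3,6-dihydro-2-pyranone to a diene.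

Reading the two sides against each other, C2-C9 breaks and C1-O6 breaks. C2-C3 rises to a double bond, C8-C1 rises to a double bond, and C3-C8 drops to a single bond. O6-C9 rises to a double bond, and C9 leaves as the centre of carbon dioxide. The methyl group and the bromophenyl group stay on C8 and C3, now in the diene, with C2 and C1 as its methylene ends.

What is open: how high is the saddle point above the reactant, and how far does that number differ from level to level on the same structures? The saddle point and the minima on both sides were optimised at B3LYP-D3(BJ)/def2-SVP in gas phase, and every other level here is a single point on those geometries.

For these notes: what follows is electronic energy at B3LYP-D3(BJ)/def2-SVP in the gas phase wherever nothing else is named, with each barrier counted from the reactant at its lowest located minimum. Start where the geometry came from: the step has to clear a 38.1 kcal/mol barrier in electronic energy above the reactant at its lowest located minimum at B3LYP-D3(BJ)/def2-SVP in the gas phase. Now the single points, one level at a time. The first of them has a 38.4 kcal/mol barrier in electronic energy above the reactant at its lowest located minimum at B3LYP/6-31G(d)//B3LYP-D3(BJ)/def2-SVP in the gas phase. The second has a 36.8 kcal/mol barrier in electronic energy above the reactant at its lowest located minimum at B3LYP-D3(BJ)/6-31G(d)//B3LYP-D3(BJ)/def2-SVP in the gas phase. The third shows a 45.9 kcal/mol barrier in electronic energy above the reactant at its lowest located minimum at M06-2X/def2-TZVP//B3LYP-D3(BJ)/def2-SVP in the gas phase.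

How do the two sides of the step stand against each other, with the diene and carbon dioxide apart? Again from the geometry's own level, the calculation arrives at a reaction energy of 4.2 kcal/mol in electronic energy between the separate, relaxed molecules of the two sides at B3LYP-D3(BJ)/def2-SVP in the gas phase. In the same sequence of single points, the first has a reaction energy of 0.7 kcal/mol in electronic energy between the separate, relaxed molecules of the two sides at B3LYP/6-31G(d)//B3LYP-D3(BJ)/def2-SVP in the gas phase. The second has a reaction energy of 4.8 kcal/mol in electronic energy between the separate, relaxed molecules of the two sides at B3LYP-D3(BJ)/6-31G(d)//B3LYP-D3(BJ)/def2-SVP in the gas phase. The third shows a reaction energy of 2.8 kcal/mol in electronic energy between the separate, relaxed molecules of the two sides at M06-2X/def2-TZVP//B3LYP-D3(BJ)/def2-SVP in the gas phase.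

Back to the saddle point: how large is each gap to the barrier at the level of the geometry? Taking the single points in the same sequence, set against B3LYP-D3(BJ)/def2-SVP, B3LYP/6-31G(d)//B3LYP-D3(BJ)/def2-SVP moves the barrier, counted from the reactant at its lowest located minimum, by 0.3 kcal/mol, which counts as about the same, both in electronic energy in the gas phase. Next in line, set against B3LYP-D3(BJ)/def2-SVP, B3LYP-D3(BJ)/6-31G(d)//B3LYP-D3(BJ)/def2-SVP lowers the barrier, counted from the reactant at its lowest located minimum, by 1.3 kcal/mol, both in electronic energy in the gas phase. And for the third single point, set against B3LYP-D3(BJ)/def2-SVP, M06-2X/def2-TZVP//B3LYP-D3(BJ)/def2-SVP raises the barrier, counted from the reactant at its lowest located minimum, by 7.8 kcal/mol, both in electronic energy in the gas phase.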